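I start from the drawing. `C/[CH:4]=[N+:3](/C)[O-:6].C/[N:7]=[CH:1]/CC(F)F>>C[C@H:4]1[N:3](C)[O:6][N:7](C)[C@@H:1]1CC(F)F`. I take each reacting atom in turn. C4 carries a methyl group and one hydrogen, and it is double-bonded to N3. N3 carries a methyl group and O6, and the formal charges are plus on N3 and minus on O6. In the other partner, N7 carries a methyl group and is double-bonded to C1. C1 carries one hydrogen and a methylene group, and that methylene group leads on to a carbon with two fluorines.

On the right a five-membered ring is drawn. Its atoms run C4, N3, O6, N7, C1. The right side carries no formal charges. C4 and C1 each keep their one hydrogen, and each is a stereocentre as drawn. Two bonds form: C4-C1 and O6-N7. C4-N3 drops to a single bond. C1-N7 drops to a single bond. N3 stays in the ring between C4 and O6, and N7 stays between O6 and C1. The methyl groups and the fluorinated chain stay outside the ring.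

As drawn, from left to right, this step is a 1,3-dipolar cycloaddition of a nitrone to an imine. This way round is computed here as a rival to the other one; whether partners of these two kinds take it in an experiment is not said here.

This path has the exo shape. I fix my terms now. Energies are given in electronic energy at B3LYP-D3(BJ)/def2-SVP in the gas phase, unless something else is named, and a barrier is counted from the complex of the two partners. Bond orders are Wiberg bond orders in the IAO basis and charges are IAO charges.

Two distances are what I watch: C4-C1 and O6-N7. Where do these atoms stand near the start of the stretch? 2% into the stretch of the path in which the bonds change, the electronic energy at B3LYP-D3(BJ)/def2-SVP in the gas phase stands at 11.2 kcal/mol above the complex of the two partners; C4-C1 is 2.60 Å long (bond order 0.06), O6-N7 is 2.57 Å long (0.04).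

Next comes the transition state. Where does it lie? The transition state lies at 53% of the stretch of the path in which the bonds change. What stands at C4-C1 and O6-N7 there? 53% into the stretch of the path in which the bonds change, the electronic energy at B3LYP-D3(BJ)/def2-SVP in the gas phase stands at 27.2 kcal/mol above the complex of the two partners; C4-C1 is 1.91 Å long (bond order 0.55), O6-N7 is 2.17 Å long (0.33).

How high is the barrier? The climb comes out in the calculation as a barrier in electronic energy above the complex of the two partners at B3LYP-D3(BJ)/def2-SVP in the gas phase that comes to 27.2 kcal/mol. Beside it stands a barrier in electronic energy above the complex of the two partners at ωB97M-V/def2-TZVP//B3LYP-D3(BJ)/def2-SVP in the gas phase that comes to 31.3 kcal/mol.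

How far have the bond changes come at that point? Judged by how far the bond changes have come at the transition state, 48% on average (under 40% early, over 60% late), the transition state is central; the per cent of the stretch says where it lies on the way, which is another measure. Along the path the bonds change in one stage.

Where do C4-C1 and O6-N7 stand on the other side of the transition state? 97% into the stretch of the path in which the bonds change, the electronic energy at B3LYP-D3(BJ)/def2-SVP in the gas phase stands at 17.1 kcal/mol above the complex of the two partners; C4-C1 is 1.58 Å long (bond order 0.92), O6-N7 is 1.64 Å long (0.79).

The point at 97% of that stretch is not the path's end: its energy stands 4.4 kcal/mol above the minimum at the product end of the path. The calculation gives a reaction energy of 12.7 kcal/mol in electronic energy between the minima at the two ends of the path at B3LYP-D3(BJ)/def2-SVP in the gas phase.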